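In `C[C:2](=O)[OH:6]` the carbon C2 carries a methyl group, a doubly bonded oxygen and the hydroxyl oxygen O6. In `N[C:3](N)=[N:7]O` the carbon C3 carries two amino groups and is doubly bonded to N7, which itself bears a hydroxyl group.

What has to change to reach `C[C:2](=O)[N:7](O)[C:3](N)(N)[OH:6]`? The product has the acetyl carbon on nitrogen and the hydroxyl group on the former imine carbon. C2-N7 forms and O6-C3 forms, while C2-O6 breaks. C3-N7 drops to a single bond. In the product C3 holds four single bonds: to two amino groups, to O6 and to N7.

How are these atoms arranged where the exchange takes place? At the saddle point the reacting atoms C2, N7, C3 and O6 form a ring of four atoms. The structures of the saddle point and of the minima beside it were optimised at B3LYP-D3(BJ)/def2-SVP in the gas phase.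

How high is the climb, and how does the number depend on the level that evaluates these structures? A convention comes before any number: energies are given in electronic energy at B3LYP-D3(BJ)/def2-SVP in the gas phase, unless something else is named, and a barrier is counted from the separated molecules.

What does each level give for the barrier? In the calculation, keeping the structures of the saddle point and of the minima on both sides as B3LYP-D3(BJ)/def2-SVP gave them, the barrier in electronic energy above the separated molecules in the gas phase is 33.4 kcal/mol at B3LYP-D3(BJ)/def2-SVP, 41.8 kcal/mol at M06-2X/def2-TZVP and 38.5 kcal/mol at ωB97M-V/def2-TZVP.

How does the first of the other two levels stand against the level of the geometries? Here, set against B3LYP-D3(BJ)/def2-SVP, M06-2X/def2-TZVP//B3LYP-D3(BJ)/def2-SVP raises the barrier, counted from the separated molecules, by 8.4 kcal/mol, both in electronic energy in the gas phase.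

And the remaining level? For it, set against B3LYP-D3(BJ)/def2-SVP, ωB97M-V/def2-TZVP//B3LYP-D3(BJ)/def2-SVP raises the barrier, counted from the separated molecules, by 5.1 kcal/mol, both in electronic energy in the gas phase.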